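In `COC(=O)[C:6]1=[C:8](c2ccc(Br)cc2)[N:2](C)[C:9](=[O:7])[C:5]1=[O:3]` five atoms form one ring: N2, C8, C6, C5 and C9. N2 carries a methyl group, C8 a para-bromophenyl group and C6 a methyl ester group, and C6 and C8 are joined by the one carbon-carbon double bond of the ring. C5 and C9 are neighbouring carbonyl carbons, C5 bearing O3 and C9 bearing O7. C9 is bonded to N2 as an amide carbonyl, and C5 is a ketone carbon bonded to C6. No atom of the reactant bears a formal charge. The whole step is `COC(=O)[C:6]1=[C:8](c2ccc(Br)cc2)[N:2](C)[C:9](=[O:7])[C:5]1=[O:3]>>COC(=O)[C:6](/[C:8](c1ccc(Br)cc1)=[N:2]/C)=[C:5]=[O:3].[C-:9]#[O+:7]`. The step drawn here, read from left to right, is a loss of carbon monoxide from a pyrrole-2,3-dione to an imidoylketene.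

C9 has three neighbours: N2, C5 and O7. Two bonds break, N2-C9 and C9-C5, and both end at C9, so the ring opens and C9 departs with O7 alone as `[C-:9]#[O+:7]`. No bond forms between atoms that were unbonded in the reactant. C9-O7 rises to a triple bond, drawn with a formal negative charge on C9 and a formal positive charge on O7. Along the chain of four atoms that stays behind, N2-C8 rises to a double bond, C6-C8 drops to a single bond and C5-C6 rises to a double bond. C5-O3 is drawn double on both sides of the arrow. The methyl, para-bromophenyl and ester groups stay on N2, C8 and C6. In `C/[N:2]=[C:8](/[C:6](=[C:5]=[O:3])C(=O)OC)c1ccc(Br)cc1`, N2 now has two neighbours, its methyl group and C8, and C5 has two neighbours, C6 and O3.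

Gas phase, electronic energies, barriers from the reactant at its lowest located minimum; the geometries come from B3LYP-D3(BJ)/def2-SVP. At B3LYP/def2-SVP this step's barrier is 46.5 kcal/mol, at B3LYP-D3(BJ)/def2-SVP 45.7 kcal/mol: a move by -0.8 kcal/mol. In its class, 125 steps computed alike, the same change comes to -0.6 kcal/mol in the median and to between -1.1 kcal/mol and -0.2 kcal/mol in eight of ten: this step lies inside that span. Add the class's median to a barrier at B3LYP/def2-SVP: in eight of ten or more of these steps the sum lay within 0.5 kcal/mol of the barrier at B3LYP-D3(BJ)/def2-SVP; on a next step of the class allow for as much. This step's own sum, 45.9 kcal/mol, misses its barrier at B3LYP-D3(BJ)/def2-SVP by 0.2 kcal/mol: within the allowance; taken as it is, the barrier at B3LYP/def2-SVP misses that at B3LYP-D3(BJ)/def2-SVP by 0.8 kcal/mol; this step is one of the 125 steps counted.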